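`Br[c:4]1[cH:7][cH:9]o[cH:6]1.COC(=O)[CH:5]=[CH2:3]`

Bromine sits on C4, next to the reacting carbon C6, and an ester group sits on the reacting carbon C5 in `Br[c:4]1[cH:7][cH:9]o[cH:6]1.COC(=O)[CH:5]=[CH2:3]>>COC(=O)[C@@H:5]1[C@@H:9]2O[C@@H:6]([C:4](Br)=[CH:7]2)[CH2:3]1`. The step drawn here, read from left to right, is a Diels-Alder reaction. The diene, `Br[c:4]1[cH:7][cH:9]o[cH:6]1`, is a furan whose ring oxygen is bonded to C9 and C6, the two ends of the diene, and each of these carbons carries one hydrogen. C7, with one hydrogen, lies between C9 and C4. The dienophile, `[CH2:3]=[CH:5]C(=O)OC`, is methyl acrylate: C5 carries the ester group and one hydrogen, and C3 is the methylene end of the C5-C3 double bond. Two bonds form: C9-C5 joins the ring carbon beside C7 to the carbon with the ester group, and C6-C3 joins the ring carbon beside C4 to the methylene end. C5-C3, C9-C7 and C4-C6 each drop to a single bond, and C7-C4 rises to a double bond. The product has a new six-membered carbon ring, C9, C7, C4, C6, C3 and C5, with the oxygen as a bridge between C9 and C6. In this class two molecules meet at the saddle point; its barriers here are measured from the separated molecules, at B3LYP-D3(BJ)/def2-SVP, gas phase, on that level's own geometries and harmonic frequencies. This step's numbers are for its exo transition state, which lies above the endo one. To the electronic barrier is added the change in zero-point energy, the energy that a molecule's vibrations keep even at absolute zero. The electronic barrier of this step, 13.5 kcal/mol, becomes 14.9 kcal/mol with zero-point energy: the correction amounts to +1.4 kcal/mol. 3,922 steps of the class are counted: their median correction is +1.7 kcal/mol, and four of five run from +1.3 kcal/mol to +2.1 kcal/mol; this step's correction lies inside that range. A margin of 0.4 kcal/mol around the electronic barrier plus 1.7 kcal/mol took in at least four in five of these steps: keep it for a further step. 13.5 kcal/mol plus 1.7 kcal/mol makes 15.2 kcal/mol; computed: 14.9 kcal/mol; the gap, 0.3 kcal/mol, lies inside the margin.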